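In `O=CC1C[CH:9](O)[CH2:5][NH:8]1>>[H]/[C-:5]=[NH+:8]/C(C=O)C[CH2:9]O` C9-H5 forms, C5-H5 breaks and C9-C5 breaks. Sorted by what happens to the bonds, this step stands with steps that start from one molecule, from two public data sets, recomputed at one level, in which likewise a carbon-hydrogen bond forms, a carbon-carbon bond breaks, a carbon-hydrogen bond breaks and a carbon-nitrogen single bond becomes a double bond. Of a structure only the changing bonds, and which of them have an atom in common, decide on membership; 10 non-hydrogen atoms is the largest member's size. The reactant is a saturated five-membered ring of four carbons and one nitrogen. N8 carries one hydrogen and is bonded to C5 and to the ring carbon that bears a formyl group. C5 is a methylene carbon, one of whose two hydrogens is H5, and it stands between N8 and C9. C9 bears a hydroxyl group and one hydrogen, and its remaining neighbour is a ring methylene carbon. The ring opens at C9-C5. C5-N8 rises to a double bond. At the saddle point three of the four named atoms form a ring, and the fourth lies outside it. The product is an open chain. C9 now bears two hydrogens, the former H5 among them, beside the hydroxyl group. C5 bears a single hydrogen and a formal negative charge, and N8 bears a hydrogen and a formal positive charge. One level throughout, B3LYP-D3(BJ)/def2-SVP, gas phase, geometries and harmonic frequencies included; in this class one molecule passes through the saddle point; each barrier is taken from the minimum at the reactant end of the path. To the electronic barrier is added the change in zero-point energy, the energy that a molecule's vibrations keep even at absolute zero. In electronic energy the barrier is 73.0 kcal/mol, with zero-point energy 68.4 kcal/mol: this step's correction comes to -4.6 kcal/mol. Over 89 counted steps of the class: a median correction of -5.0 kcal/mol, -5.6 kcal/mol to -4.2 kcal/mol for four in five; this step's correction lies inside that range. A margin of 0.8 kcal/mol around the electronic barrier less 5.0 kcal/mol took in at least four in five of these steps: keep it for a further step. 73.0 kcal/mol less 5.0 kcal/mol leaves 68.0 kcal/mol; computed: 68.4 kcal/mol; the gap, 0.4 kcal/mol, lies inside the margin. B3LYP-D3(BJ)/def2-SVP puts this step's electronic barrier too low: on the same geometries ωB97M-V/def2-TZVP gives 82.9 kcal/mol.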